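The forecaster thought first of the ring in the drawing. Everything else in the structures hangs on that ring. The step runs `CC(=O)c1ccc(-[c:4]2[n:3][n:7][n:5](C)[n:9]2)o1>>CC(=O)c1ccc([C:4]#[N+:9][N-:5]C)o1.[N:3]#[N:7]`.

The step drawn here, read from left to right, is a loss of dinitrogen from a 2,5-disubstituted tetrazole to a nitrile imine.

What can be read off the structures? The ring on the left has five members, and four of them are nitrogen. N3 is joined to C4 and to N7, N7 is joined to N5, and N5 is joined to N9, which closes the ring back to C4. C4 carries a furan ring with an acetyl group, and N5 carries a methyl group. On the right, N3 and N7 have left as dinitrogen, while C4, N9 and N5 remain as an open chain. That chain has a triple bond between C4 and N9, a positive charge on N9 and a negative charge on N5. Two bonds break, C4-N3 and N5-N7.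

How high should the climb be? The forecaster reasoned that the step would give up an aromatic ring. It thought that the product left behind would be electron-poor. It reasoned that the very stable dinitrogen would repay this only once both bonds were nearly gone. The forecaster expected the conjugated group on C4 to offer some help by spreading charge at the transition state. The forecaster judged that the costs would outweigh that help.

Where should the transition state stand on the path? The forecaster reasoned that the products would lie above the aromatic reactant. It reasoned that the reward from dinitrogen would appear only once both bonds were well stretched. The forecaster concluded that the transition state would be late.

And what of the two breaking bonds? The forecaster expected both to be extended beyond their ring values. It reasoned that C4-N3 would be the more advanced, since the conjugated group would support positive character on C4. N5-N7 should stay somewhat shorter.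

Now the same questions go to the calculation, beginning with the climb. Here the level is ωB97M-V/def2-TZVP//B3LYP-D3(BJ)/def2-SVP in the gas phase, energies are told in electronic energy and a barrier is measured from the reactant at its lowest located minimum, save where something else is named. For this step the calculation finds a barrier that comes to 52.3 kcal/mol above the reactant at its lowest located minimum, in electronic energy at ωB97M-V/def2-TZVP//B3LYP-D3(BJ)/def2-SVP in the gas phase. The blind forecast of 38.0 kcal/mol for the barrier in electronic energy above the reactant at its lowest located minimum at ωB97M-V/def2-TZVP//B3LYP-D3(BJ)/def2-SVP in the gas phase proved 14.3 kcal/mol too low.

What is the balance between the two ends of the step? It comes out as a reaction energy of 25.9 kcal/mol between the separate, relaxed molecules of the two sides, in electronic energy at ωB97M-V/def2-TZVP//B3LYP-D3(BJ)/def2-SVP in the gas phase.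

How far does C4-N3 stretch? The optimised structures have C4-N3 measuring 1.36 Å at the reactant end of the path and C4-N3 measuring 1.82 Å at the transition state. The forecast of 2.02 Å for C4-N3 proved 0.20 Å too long.

And N5-N7? The geometries along the path give N5-N7 measuring 1.33 Å at the reactant end of the path and N5-N7 measuring 2.14 Å at the transition state. The forecast of 1.88 Å for N5-N7 proved 0.26 Å too short.

What motion carries the molecule across the saddle point? The transition state has a single imaginary frequency of 427i cm-1. C4-N3 makes up 79% of the stretching of the two breaking bonds in the imaginary mode, and N5-N7 makes up 21% of the stretching of the two breaking bonds in the imaginary mode.

How many stages does the path have? Along the path the bonds change in one stage.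

What happens to the charges on the nitrogens that part company? Charges are IAO charges and bond orders are Wiberg bond orders in the IAO basis, at B3LYP-D3(BJ)/def2-SVP. The atom that keeps its methyl group shows 0.15 e on N5 at the reactant end of the path and -0.15 e on N5 at the transition state. Of the pair that departs as dinitrogen, one atom shows -0.21 e on N3 at the reactant end of the path and -0.06 e on N3 at the transition state. Its partner shows -0.09 e on N7 at the reactant end of the path and -0.05 e on N7 at the transition state.

How much bonding remains in the two breaking bonds at the saddle point? The structure there holds a bond order of 0.52 for C4-N3 and a bond order of 0.34 for N5-N7. The bond order of C4-N3 at the transition state, 0.52, is larger than that of N5-N7, 0.34.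

And in the fragments that are taking shape? The same structure has a bond order of 1.81 for C4-N9 at the transition state, a bond order of 2.51 for N7-N3 and a bond order of 1.45 for N9-N5.

The last question is where the transition state stands on the path. C4-N3 has covered 61% of the way to its product bond order, and N5-N7 has covered 74% of the way to its product bond order. On average the two breaking bonds stand at 68% of their change in bond order. The blind forecast that the transition state would be late holds: this is a late transition state.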